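`CC(C)/[CH:3]=[S+:4]/[O-:2].Brc1ccc([CH:8]=[CH2:9])cc1`

Five atoms make up the ring in which the bonds change: C3, S4, O2, C8 and C9, in the step `CC(C)/[CH:3]=[S+:4]/[O-:2].Brc1ccc([CH:8]=[CH2:9])cc1>>CC(C)[C@@H:3]1[S:4][O:2][C@@H:8](c2ccc(Br)cc2)[CH2:9]1`. One molecule, `CC(C)/[CH:3]=[S+:4]/[O-:2]`, brings three of them in a row. C3, which carries the isopropyl group and a hydrogen, is drawn double to S4, and S4 is drawn single to O2. S4 bears a formal positive charge, O2 a formal negative one. The other molecule, `[CH2:9]=[CH:8]c1ccc(Br)cc1`, brings the remaining two: C8, which carries the bromophenyl group, and C9, the methylene end, drawn double to each other.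

Which bonds change? Two bonds form, C3-C9 and O2-C8. C3-S4 drops to a single bond, and C9-C8 drops to a single bond. The formal charges are gone in the drawn product, `CC(C)[C@H]1C[C@H](c2ccc(Br)cc2)OS1`, where the five atoms stand in one ring. The transition state is exo. The step drawn here, read from left to right, is a 1,3-dipolar cycloaddition of a sulfine (a thiocarbonyl oxide) to an alkene.

How much energy separates the saddle point from the two molecules apart? Does that figure stay put when the level of theory changes, or when a continuum medium surrounds the molecules?

Each answer needs a convention: the level is ωB97M-V/def2-TZVP//B3LYP-D3(BJ)/def2-SVP in the gas phase and the energies are given in electronic energy, unless something else is named; a barrier is counted from the separated molecules. The climb to the saddle point comes out as a barrier of 17.6 kcal/mol in electronic energy above the separated molecules at ωB97M-V/def2-TZVP//B3LYP-D3(BJ)/def2-SVP in the gas phase.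

What happens to the figure on one fixed set of structures? Keeping the structures of the saddle point and of the minima on both sides as B3LYP-D3(BJ)/def2-SVP gave them, the barrier in electronic energy above the separated molecules in the gas phase is 6.0 kcal/mol at B3LYP-D3(BJ)/def2-SVP, 6.5 kcal/mol at B3LYP-D3(BJ)/6-31G(d), 17.0 kcal/mol at M06-2X/def2-TZVP, 11.4 kcal/mol at ωB97X-D/def2-SVP and 17.6 kcal/mol at ωB97M-V/def2-TZVP.

How does each level stand against the one that supplied those structures? Set against B3LYP-D3(BJ)/def2-SVP, B3LYP-D3(BJ)/6-31G(d)//B3LYP-D3(BJ)/def2-SVP moves the barrier, counted from the separated molecules, by 0.5 kcal/mol, which counts as about the same, both in electronic energy in the gas phase. The second comparison runs the same way: set against B3LYP-D3(BJ)/def2-SVP, M06-2X/def2-TZVP//B3LYP-D3(BJ)/def2-SVP raises the barrier, counted from the separated molecules, by 11.0 kcal/mol, both in electronic energy in the gas phase. A third comparison uses the same reference: set against B3LYP-D3(BJ)/def2-SVP, ωB97X-D/def2-SVP//B3LYP-D3(BJ)/def2-SVP raises the barrier, counted from the separated molecules, by 5.4 kcal/mol, both in electronic energy in the gas phase.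

What of a continuum medium around the same step? For acetonitrile, going from the gas phase to a conductor-like polarizable continuum model of acetonitrile at B3LYP-D3(BJ)/def2-SVP, in electronic energy, raises the barrier, counted from the separated molecules, by 1.1 kcal/mol, and going from the gas phase to the SMD (solvation model based on density) continuum model of acetonitrile at B3LYP-D3(BJ)/def2-SVP, in electronic energy, moves the barrier, counted from the separated molecules, by 0.9 kcal/mol, which counts as about the same. For toluene, going from the gas phase to a conductor-like polarizable continuum model of toluene at B3LYP-D3(BJ)/def2-SVP, in electronic energy, moves the barrier, counted from the separated molecules, by 0.7 kcal/mol, which counts as about the same, and going from the gas phase to the SMD (solvation model based on density) continuum model of toluene at B3LYP-D3(BJ)/def2-SVP, in electronic energy, raises the barrier, counted from the separated molecules, by 1.2 kcal/mol.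

Where does the step lead, once C3-C9 and O2-C8 stand in the ring? The step shows a reaction energy in electronic energy between the minima at the two ends of the path at ωB97M-V/def2-TZVP//B3LYP-D3(BJ)/def2-SVP in the gas phase that comes to -27.3 kcal/mol. It also shows a reaction energy in electronic energy between the minima at the two ends of the path at B3LYP-D3(BJ)/def2-SVP in the gas phase that comes to -32.4 kcal/mol.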